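The drawn structures set out the case: `c1c(cc(c(c1)OC)N)NS(=O)(/[CH:5]=[CH:6]/c1cc(OC)c(c(OC)c1)OC)=O.C1[CH:9]=[CH:2][CH:1]=[CH:4]1>>[C@@H:9]12[CH:2]=[CH:1][C@H:4](C2)[C@@H:5]([C@H:6]1c1cc(c(OC)c(c1)OC)OC)S(Nc1ccc(c(N)c1)OC)(=O)=O`. In the substrate the alkene joins C5 to C6. C5 bears the sulfonyl group of a sulfonamide, and C6 bears a ring with three methoxy groups. The sulfonamide nitrogen carries a second ring, which has one methoxy group and one amino group. In the cyclopentadiene, double bonds join C9 to C2 and C1 to C4, and a methylene carbon links C9 and C4. On going to the product, two new bonds form, C6-C9 and C5-C4. C2-C1 becomes a double bond, while C5-C6, C9-C2 and C1-C4 each drop to a single bond.

This is a Diels-Alder reaction.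

The forecaster had the structures, the bonds that change, the method and what was asked, but no number. The forecaster reasoned that the sulfonyl group would activate the alkene less strongly than a carbonyl or cyano group. It thought that the sulfonamide nitrogen would weaken that pull somewhat. The forecaster argued that the trimethoxyphenyl group on C6 would work against activation by donating electron density into the alkene. It thought that the conjugation of that group would be lost at the saddle point. The forecaster assumed that a well-bound contact between the partners in the gas phase would add to the climb. The forecaster concluded that the alkene would be a rather sluggish partner, and it expected a barrier above that of simple activated alkenes.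

The forecaster reasoned that the sulfonyl group would polarise the alkene and make C6 the electrophilic end. It reasoned that negative charge would then rest on C5 next to the sulfonyl group. The forecaster argued that donation from the aryl group would temper this polarisation. It expected moderate asynchrony, with C6-C9 the shorter bond and C5-C4 the longer one at the transition state.

The neural network potential OrbMol v2 gave both energies and geometries. The potential aims to copy ωB97M-V with def2-TZVPD. Energies and geometries both include a correction from a small network taught on related steps at the potential's target DFT level. In what follows, the zero is the complex of both partners, in gas-phase electronic energy.

For the step as drawn, the calculation gives a 15.2 kcal/mol barrier. The blind guess of 21.0 kcal/mol for the barrier was 5.8 kcal/mol too high. The product side comes with a reaction energy of -29.0 kcal/mol from one end of the path to the other. The start is one located arrangement of the partners, in one conformer, which need not be the lowest.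

The structure of the saddle point comes next. Bond orders (Wiberg) and charges are those of GFN2-xTB. The two bonds being made show a C6-C9 bond order of 0.30 at the saddle point and a C5-C4 bond order of 0.31. Within the alkene unit the calculation shows a C5-C6 bond order of 1.48. The ring of the cyclopentadiene carries a C9-C2 bond order of 1.47, a C2-C1 bond order of 1.39 and a C1-C4 bond order of 1.48. Between the two molecules, the substrate has taken up electron density at the saddle point, and the cyclopentadiene has given up electron density at the transition state.

Distances complete the comparison. The two new bonds appear as C6-C9 at 1.57 Å at the path's product end and C5-C4 at 1.56 Å at the product end. Set against these, the optimised saddle point shows C6-C9 at 2.21 Å at the transition state. The forecast of 2.13 Å for C6-C9 lay 0.08 Å too short. Beside it lies C5-C4 at 2.23 Å at the transition state. The guess of 2.30 Å for C5-C4 proved 0.07 Å too long. The sulfonyl group on the alkene lies away from the diene (exo), and the other approach is not told here.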